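Start with what you can read off the drawing: which groups sit on or next to the reacting atoms? `N#Cc1ccc([N:3]=[N+:6]=[N-:2])cc1.NC(=O)[CH:4]=[CH2:7]>>N#Cc1ccc([N:3]2[N:6]=[N:2][C@H:4](C(N)=O)[CH2:7]2)cc1`

As drawn, from left to right, this step is a 1,3-dipolar cycloaddition of an azide to an alkene.

Take the azide, `N#Cc1ccc([N:3]=[N+:6]=[N-:2])cc1`. Its three nitrogens form a chain, N3, N6, N2. N3 is bonded to a benzene ring, and that ring carries a cyano group para to N3. N6, the middle nitrogen, has a formal positive charge. N2, the end of the chain, has a formal negative charge and bears no substituent.

What about the partner, `NC(=O)[CH:4]=[CH2:7]`? It is an alkene with two carbons, C4 and C7. C4 bears one hydrogen and a primary amide group, whose carbonyl carbon is bonded directly to C4. C7 is a methylene end and bears two hydrogens.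

Which atoms pair up? N3, the nitrogen with the benzene ring, pairs with C7, the methylene end: the bond N3-C7 forms. N2, the bare end of the chain, pairs with C4, the carbon with the amide group: the bond N2-C4 forms. Those are two new bonds, one at each end of the nitrogen chain. In the same step, N3-N6 drops to a single bond and C7-C4 drops to a single bond. N6-N2 is drawn as a double bond on both sides of the arrow.

The product, `N#Cc1ccc([N:3]2[CH2:7][C@@H:4](C(N)=O)[N:2]=[N:6]2)cc1`, has a new ring of five atoms. Its C4 is a stereocentre as drawn, and the formal charges on N6 and N2 are gone.

Counted from the separated molecules; in this class two molecules meet at the saddle point; all at B3LYP-D3(BJ)/def2-SVP in the gas phase, the geometries and harmonic frequencies too. The energy that vibrations keep at absolute zero, the zero-point energy, differs between starting point and saddle point: that difference is added. This reaction's barrier: 9.8 kcal/mol in electronic energy, 11.1 kcal/mol with zero-point energy; the correction is +1.3 kcal/mol. In the 470 reactions counted for this class the median correction is +1.1 kcal/mol, four in five from +0.9 kcal/mol to +1.4 kcal/mol. Adding 1.1 kcal/mol to the electronic barrier of each of these reactions gave the one with zero-point energy to within 0.3 kcal/mol in at least four cases in five: the margin to keep. For this reaction the sum is 10.9 kcal/mol, the computed barrier 11.1 kcal/mol: a gap of 0.2 kcal/mol, inside the margin.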